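The groups at the reacting atoms can be read from the reaction as drawn, `Cc1ccc(/[CH:8]=[CH:3]\[CH2:1][B:5](C)C)cc1>>Cc1ccc([C@@H:8]([B:5](C)C)[CH:3]=[CH2:1])cc1`. As drawn, from left to right, this step is a 1,3-borotropic shift of an allylboron compound. On the left stands an open-chain alkene whose reacting unit is the three-carbon chain C1, C3 and C8. C1 is a methylene carbon bonded to the boron atom B5, and B5 carries two methyl groups. C3 bears one hydrogen and is double-bonded to C8. C8 bears one hydrogen and a para-methylphenyl ring, and across the C3-C8 double bond that ring and C1 are drawn cis. The molecule on the right is an isomer of the one on the left. B5-C8 forms and B5-C1 breaks. C1-C3 rises to a double bond, and C3-C8 drops to a single bond. C1 is now a methylene end. C8 now bears four different groups: a hydrogen, the para-methylphenyl ring, the boron atom and the vinyl group made up of C3 and C1. The drawing gives this carbon one defined configuration. On the left the double bond is attached directly to the ring; on the right C8 stands between the ring and the double bond. The two levels differ in how the energy is computed, not in the structures: the geometries are those of B3LYP-D3(BJ)/def2-SVP; the comparison is of electronic energies in the gas phase; each reaction energy is taken between the reactant and the product, each at its lowest located minimum. From B3LYP/def2-SVP to B3LYP-D3(BJ)/def2-SVP this step's reaction energy goes from 5.6 kcal/mol to 4.5 kcal/mol: a shift of -1.1 kcal/mol. Among the 211 steps counted for this class, the median shift is -1.9 kcal/mol, with eight of ten between -2.9 kcal/mol and -0.8 kcal/mol; this step is among those counted and lies inside that span. With a further step of this class in hand, the class's rule gives that step's reaction energy at B3LYP-D3(BJ)/def2-SVP as the one at B3LYP/def2-SVP less 1.9 kcal/mol, with a margin of 1.1 kcal/mol (how far that span reaches from its median); what the margin covers is the shift's spread among the counted steps, not the error of either level. For this step the rule yields 5.6 kcal/mol less 1.9 kcal/mol, that is 3.7 kcal/mol, against 4.5 kcal/mol at B3LYP-D3(BJ)/def2-SVP, 0.8 kcal/mol away, inside the margin.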